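`CC(=O)c1ccc(/[CH:3]=[CH:5]/[CH2:8][S@:6](C)=[O:9])cc1`

The bonds at stake are C3-O9, which has to be made, and C8-S6, which has to be broken, in the step `CC(=O)c1ccc(/[CH:3]=[CH:5]/[CH2:8][S@:6](C)=[O:9])cc1>>CC(=O)c1ccc([C@@H:3]([CH:5]=[CH2:8])[O:9][S:6]C)cc1`. We read the left side along the chain: C3 carries the benzene ring with its acetyl group, C3 and C5 share a double bond, C8 is a methylene carbon joined to C5, and S6 is bonded to C8, to a methyl group and to O9. On the right side, O9 stands between C3 and S6, and C5 and C8 form a terminal vinyl group. So C5-C8 rises to a double bond, C3-C5 drops to a single bond, and S6-O9 drops to a single bond.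

The step drawn here, read from left to right, is a [2,3]-sigmatropic rearrangement of an allylic sulfoxide or selenoxide (the Mislow-Evans type). At the saddle point, the reacting atoms C3, C5, C8, S6 and O9 form a ring of five atoms. The saddle point and the minima on both sides were optimised at B3LYP-D3(BJ)/def2-SVP in gas phase, and every other level we put on the board is a single point on those geometries.

How high is the barrier for this step? How far does that number differ from level to level? Which sign does the reaction energy carry at each level?

The setting, unless another is named: electronic energy, B3LYP-D3(BJ)/def2-SVP, the gas phase, with a barrier measured from the reactant at its lowest located minimum.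

We take the shifts from that level, beginning with a level that has another basis set and no dispersion term. Going from B3LYP-D3(BJ)/def2-SVP to B3LYP/6-31G(d)//B3LYP-D3(BJ)/def2-SVP, in electronic energy in the gas phase, raises the barrier, counted from the reactant at its lowest located minimum, by 2.7 kcal/mol. Now the dispersion term alone. At B3LYP-D3(BJ)/def2-SVP, in electronic energy, the D3(BJ) dispersion term moves the barrier, counted from the reactant at its lowest located minimum, by 0.8 kcal/mol: the two values count as about the same. Next we keep the dispersion term and change the basis set. Going from B3LYP-D3(BJ)/def2-SVP to B3LYP-D3(BJ)/def2-TZVP//B3LYP-D3(BJ)/def2-SVP, in electronic energy in the gas phase, raises the barrier, counted from the reactant at its lowest located minimum, by 6.4 kcal/mol. Two other functionals remain on the board. Going from B3LYP-D3(BJ)/def2-SVP to PBE0-D3(BJ)/def2-SVP//B3LYP-D3(BJ)/def2-SVP, in electronic energy in the gas phase, raises the barrier, counted from the reactant at its lowest located minimum, by 4.1 kcal/mol. The second of them comes next. Going from B3LYP-D3(BJ)/def2-SVP to ωB97X-D/def2-SVP//B3LYP-D3(BJ)/def2-SVP, in electronic energy in the gas phase, raises the barrier, counted from the reactant at its lowest located minimum, by 6.6 kcal/mol.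

Now the barriers themselves, with the geometry's own level at the head of the line. On the geometries optimised at B3LYP-D3(BJ)/def2-SVP, the saddle point's and those of the minima on both sides, the barrier in electronic energy above the reactant at its lowest located minimum in the gas phase comes to 13.6 kcal/mol at B3LYP-D3(BJ)/def2-SVP, 16.3 kcal/mol at B3LYP/6-31G(d), 14.4 kcal/mol at B3LYP/def2-SVP, 20.0 kcal/mol at B3LYP-D3(BJ)/def2-TZVP, 17.7 kcal/mol at PBE0-D3(BJ)/def2-SVP and 20.2 kcal/mol at ωB97X-D/def2-SVP.

Now the reaction energies, level by level, for the step as drawn from left to right. The geometry's own level gives a reaction energy of -4.5 kcal/mol between the reactant and the product, each at its lowest located minimum, in electronic energy at B3LYP-D3(BJ)/def2-SVP in the gas phase. For the next line we write down a reaction energy of -2.8 kcal/mol between the reactant and the product, each at its lowest located minimum, in electronic energy at B3LYP/6-31G(d)//B3LYP-D3(BJ)/def2-SVP in the gas phase. The line below it carries a reaction energy of -5.4 kcal/mol between the reactant and the product, each at its lowest located minimum, in electronic energy at B3LYP/def2-SVP//B3LYP-D3(BJ)/def2-SVP in the gas phase. Then comes a reaction energy of 8.1 kcal/mol between the reactant and the product, each at its lowest located minimum, in electronic energy at B3LYP-D3(BJ)/def2-TZVP//B3LYP-D3(BJ)/def2-SVP in the gas phase. Next on the board stands a reaction energy of -3.3 kcal/mol between the reactant and the product, each at its lowest located minimum, in electronic energy at PBE0-D3(BJ)/def2-SVP//B3LYP-D3(BJ)/def2-SVP in the gas phase. The final line carries a reaction energy of -7.0 kcal/mol between the reactant and the product, each at its lowest located minimum, in electronic energy at ωB97X-D/def2-SVP//B3LYP-D3(BJ)/def2-SVP in the gas phase.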